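`COC(=O)[C@@H]1[C@@H](C(C)=O)[C@H:2]2[N:4]=[N:6][C@:1]1(C)[N:7]=[N:9]2`

You start with the bonds C1-N7 and N9-C2, and you find them in this reaction: `COC(=O)[C@@H]1[C@@H](C(C)=O)[C@H:2]2[N:4]=[N:6][C@:1]1(C)[N:7]=[N:9]2>>COC(=O)[C@@H]1[C@@H](C(C)=O)[CH:2]=[N:4][N:6]=[C:1]1C.[N:9]#[N:7]`. As drawn, from left to right, this step is a retro-Diels-Alder loss of dinitrogen from the bridged adduct of an azine and an alkene or allene.

What stands on the left? One bicyclic molecule with two bridgehead carbons, C1 and C2. Three bridges run between them: the pair N4 and N6, joined by a double bond; the pair N7 and N9, also joined by a double bond; and a bridge of two carbons.

What stands on the right? Two molecules. One is a six-membered ring of four carbons and two nitrogens. The other is dinitrogen, built from N7 and N9.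

Which bonds are gone? C1-N7 breaks, and N9-C2 breaks. Which bonds are new? You will find no pair of atoms that is apart on the left and joined on the right: the change on the product side lies in bonds that are already there. C1-N6 rises to a double bond, and C2-N4 rises to a double bond. N4-N6 drops to a single bond, and N7-N9 rises to a triple bond.

And what sits at the reacting atoms? C1 carries a methyl group, and C2 carries a hydrogen. The carbon beside C1 bears the ester group, and the carbon beside C2 bears the acetyl group. Both C1 and C2 are stereocentres on the left; on the right, each is a ring carbon with a double bond to nitrogen.

The two reaction energies told here are taken between the separate, relaxed molecules of the two sides, as the product side's energy less the reactant side's; throughout this class one molecule becomes two; the level is B3LYP-D3(BJ)/def2-SVP in the gas phase, for geometries and harmonic frequencies too; each species counts as an ideal gas at 1 atm, 298.15 K. For this step the calculation gives a reaction energy of -34.6 kcal/mol in electronic energy and of -50.0 kcal/mol in free energy: its correction is -15.4 kcal/mol. The entropy term alone comes to -13.2 kcal/mol: two molecules move and turn freely where one did, and what was vibration is now free motion; beside the entropy term stands -2.2 kcal/mol of zero-point energy and thermal enthalpy. Class aside, over 8,144 computed steps in which one molecule becomes two, none larger than 24 non-hydrogen atoms, -15.1 kcal/mol is the median correction, and from -17.1 kcal/mol to -13.3 kcal/mol lie four in five; without a class to go by, the estimate is the electronic reaction energy less 15.1 kcal/mol, give or take 2.0 kcal/mol. The margin is too narrow for some kinds of splitting, though, which take off about 18 kcal/mol. Narrowed to this class (538 counted steps) the median correction is -15.3 kcal/mol and four in five fall between -15.8 kcal/mol and -14.9 kcal/mol; this step lies inside that range. The class's rule gives a further step's reaction energy in free energy as its electronic reaction energy less 15.3 kcal/mol, give or take 0.5 kcal/mol, that range's farthest reach from its median; the two margins come from how far the corrections scatter; the error of the level itself is in neither. Worked on this step, the rule by the count of molecules gives -49.7 kcal/mol; computed: -50.0 kcal/mol; 0.3 kcal/mol apart, inside the count's margin of 2.0 kcal/mol. By the class's rule the estimate is -34.6 kcal/mol less 15.3 kcal/mol, or -49.9 kcal/mol: a gap of 0.1 kcal/mol to the computed -50.0 kcal/mol, inside that rule's margin of 0.5 kcal/mol; here the class's rule comes nearer.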